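Handed `COC[C@H:8](C)[OH:9].FC[CH:6]=[O:5]>>COC[C:8](C)=[O:9].FC[CH2:6][OH:5]`, the forecaster thought at once of a single cyclic shift of two hydrogens, with no metal or acid present to polarise the carbonyl.

As drawn, from left to right, this step is an uncatalysed transfer of two hydrogens from an alcohol to a carbonyl group. Partner A is `COC[C@H:8](C)[OH:9]`, which bears C8, H9, H8 and O9, and partner B is `[O:5]=[CH:6]CF`, which bears O5 and C6. In partner A, C8 carries a methyl group, a methoxymethyl group, H8 and the hydroxyl oxygen O9, and O9 carries H9. In partner B, C6 is doubly bonded to O5 and joined to a fluoromethyl group. The two atoms that change partners are H8 and H9: H8-C8 and O9-H9 break, while H8-C6 and H9-O5 form. C8-O9 rises to a double bond, and C6-O5 drops to a single bond.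

The forecaster reasoned that a strong carbon-hydrogen bond had to break while the carbonyl had only weak activation. The forecaster concluded that the barrier should be high, well above typical proton transfers. The forecaster argued that the methyl and methoxymethyl groups on C8 would stabilise the developing carbonyl character and lower the cost of losing H8. The forecaster reasoned that the fluoromethyl group would pull electrons from C6 and make that carbon a better hydride acceptor. The forecaster judged that these effects should bring the barrier only a bit below that of an unactivated pair. Because a secondary alcohol and an aldehyde would give a ketone and a primary alcohol, the forecaster judged the step close to thermoneutral. The forecaster pictured H8 roughly midway between C8 and C6, with H8-C8 stretched. The forecaster expected the shorter, softer transfer between the oxygens to leave O9-H9 stretched too, with H9 still bonded more to O9 than to O5. The forecaster guessed a figure for the barrier above the complex and for the length of each of these two bonds. The forecaster concluded that the transition state would be central.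

For everything that comes next, the setting, unless another is named: electronic energy, M06-2X/def2-TZVP//B3LYP-D3(BJ)/def2-SVP, the gas phase, with a barrier measured from the complex of the two partners. The calculation gives a reaction energy of -6.2 kcal/mol between the minima at the two ends of the path, in electronic energy at M06-2X/def2-TZVP//B3LYP-D3(BJ)/def2-SVP in the gas phase. At this level and between these minima, the step runs further downhill than the forecaster's guess of close to thermoneutral. How high does the step stand? A first figure is a 16.5 kcal/mol barrier above the separated molecules, in electronic energy at B3LYP-D3(BJ)/def2-SVP in the gas phase. The barrier on which this discussion turns comes to a 29.7 kcal/mol barrier above the complex of the two partners, in electronic energy at M06-2X/def2-TZVP//B3LYP-D3(BJ)/def2-SVP in the gas phase. The blind forecast of 39.0 kcal/mol for the barrier in electronic energy above the complex of the two partners at M06-2X/def2-TZVP//B3LYP-D3(BJ)/def2-SVP in the gas phase came out 9.3 kcal/mol too high.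

Where does that cost sit? Reshaping the partners has its price: the electronic distortion energy of partner A at B3LYP-D3(BJ)/def2-SVP in the gas phase, 47.4 kcal/mol, is larger than that of partner B, 14.5 kcal/mol. Against it stands an electronic interaction energy of -45.3 kcal/mol between the two distorted partners at the transition state at B3LYP-D3(BJ)/def2-SVP in the gas phase. The frontier orbitals come next. Partner A has the HOMO of partner A at -7.1 eV at B3LYP-D3(BJ)/def2-SVP and the LUMO of partner A at 1.5 eV at B3LYP-D3(BJ)/def2-SVP. Partner B has the HOMO of partner B at -7.5 eV at B3LYP-D3(BJ)/def2-SVP and the LUMO of partner B at -1.3 eV at B3LYP-D3(BJ)/def2-SVP. Of the two possible pairings, the gap from the HOMO of partner B to the LUMO of partner A at B3LYP-D3(BJ)/def2-SVP, 8.9 eV, is larger than the gap from the HOMO of partner A to the LUMO of partner B at B3LYP-D3(BJ)/def2-SVP, 5.8 eV.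

What happens to the bonds that hold the two travelling hydrogens? The departing H8 starts out with an H8-C8 distance of 1.11 Å at the reactant end of the path. The optimised saddle point then has an H8-C8 distance of 1.34 Å at the transition state. The forecast of 1.38 Å for H8-C8 came out 0.04 Å too long, which counts as a hit. The hydroxyl hydrogen starts out with an O9-H9 distance of 0.97 Å at the reactant end of the path, and the saddle point then has an O9-H9 distance of 1.17 Å at the transition state. The forecast of 1.20 Å for O9-H9 came out 0.03 Å too long, which counts as a hit. On the receiving side, the structure shows an H8-C6 distance of 1.33 Å, and the path ends with an H8-C6 distance of 1.11 Å at the product end of the path. The oxygen partner shows an H9-O5 distance of 1.22 Å at the transition state, and the path ends with an H9-O5 distance of 0.97 Å at the product end of the path.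

How far has each bond come? Here by bond order is meant the Wiberg bond order in the IAO basis, by charge the IAO charge, at B3LYP-D3(BJ)/def2-SVP. The computed saddle point has C8-O9 with a bond order of 1.27 at the transition state and C6-O5 with a bond order of 1.32. Among the bonds to hydrogen, the bond order of H8-C8 at the transition state, 0.45, and that of O9-H9, 0.46, are about the same, and the bond order of H8-C6 at the transition state, 0.47, is larger than that of H9-O5, 0.41. On the breaking side, H8-C8 has covered 52% of the way to its product bond order at the transition state, and O9-H9 has covered 46% of the way to its product bond order. On the forming side, H8-C6 has covered 50% of the way to its product bond order, and H9-O5 has covered 46% of the way to its product bond order. Pair by pair, H8-C8 and H8-C6 are about equally far along at the transition state, and at the transition state, H9-O5 and O9-H9 are about equally far along. Along the path H8-C8 and O9-H9 change together, and along the path the bonds change in one stage. On average the four forming and breaking bonds stand at 48% of their change in bond order at the transition state. As to the position of the saddle point on the path, the blind forecast that the transition state would be central holds: the saddle point is central.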